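How far along its path does the saddle point of this step lie, and how does that compare with other steps of its kind?

Let us begin with the groups at the reacting atoms in `[CH:5]#[N+:3][O-:2].CC[CH:8]=[S:9]>>CC[C@@H:8]1[O:2][N:3]=[CH:5][S:9]1`. On the left stand two molecules. In `[CH:5]#[N+:3][O-:2]`, C5 is joined to N3 and carries one hydrogen as its sole group. N3 stands between C5 and O2 and carries no group of its own, and O2 is a terminal atom, joined to N3 alone. The formal positive charge is drawn on N3 and the formal negative charge on O2. In `CC[CH:8]=[S:9]`, C8 carries a hydrogen and an ethyl group, and S9 is a terminal atom, joined to C8 alone. The ethyl group is the one carbon substituent at any of the reacting atoms: its methylene carbon is bonded to C8 and carries the methyl carbon.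

The step drawn here, read from left to right, is a 1,3-dipolar cycloaddition of a nitrile oxide to a thiocarbonyl group.

Now let us follow the atoms from left to right, one bond at a time. Two new bonds are needed, and each joins an end of the three-atom chain C5, N3, O2 to an atom of the thiocarbonyl group. C5-S9 forms, which gives a new carbon-sulfur bond. O2-C8 forms, which gives a new oxygen-carbon bond. S9-C8 drops to a single bond. C5-N3 is drawn triple on the left and double on the right. At the saddle point, the reacting atoms form a ring of five atoms.

The product is `CC[C@@H:8]1[O:2][N:3]=[CH:5][S:9]1`. Its ring runs from C8 to O2, on to N3 and C5, then to S9 and back to C8. C5 still carries its hydrogen, and C8 still carries its hydrogen and its ethyl group. C8 is now a stereocentre, drawn with a defined configuration. The formal charges on N3 and O2 are gone, and the product is drawn with no charge on any atom.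

That gives us the two bonds to watch, and a path was traced from the saddle point down to both ends. How far have C5-S9 and O2-C8 come at the saddle point, counted between those two ends?

At B3LYP-D3(BJ)/def2-SVP in the gas phase: electronic energies, counted from the complex of the two partners; a bond's progress is the share made of its change in Wiberg bond order between the path's two ends. This step's barrier is 6.5 kcal/mol and its reaction energy -37.2 kcal/mol. At the saddle point C5-S9 measures 2.45 Å (bond order 0.28) and O2-C8 measures 2.39 Å (bond order 0.21). The 64 steps of its class, computed alike, have a median of 23% for how far the two forming bonds have come at the saddle point, and eight of ten lie between 18% and 24%; here it is 23% on the mean: this step lies at that median. Up to a reaction energy of -35.4 kcal/mol, their median, these steps make up the more downhill half, with saddle points at a median of 20%; the other half at 24%: in this class the bonds have come less far at the saddle points of the more downhill steps; this step is of the more downhill half. Three classes, computed alike and ordered by their median reaction energies, each with that median and, behind it, the median of how far the bonds have come at its saddle points: this step's class, 64 steps: -35.4 kcal/mol, 23%; a Claisen-type [3,3]-sigmatropic rearrangement of an allyl vinyl or allyl aryl ether, sulfide or amine, 2,132 steps: -16.3 kcal/mol, 44%; an ester pyrolysis (syn elimination of an acid from a carboxylic or carbonic ester), 208 steps: +8.8 kcal/mol, 53%. A next step of this step's class has 5 points to allow for around the class's median: eight of ten or more of its steps keep within that; less far the more downhill that next step is. B3LYP-D3(BJ)/def2-SVP puts this step's reaction energy too high: on the same geometries ωB97M-V/def2-TZVP gives -45.5 kcal/mol. At ωB97M-V/def2-TZVP the median reaction energy for this step's class would be about -45 kcal/mol in place of -35.4 kcal/mol.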